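Start with the groups on and next to the reacting atoms in `COC(=O)C[C:6]1=[C:1](OC)[C@H:3]2CC[C@@H:8]1[C:7]2=[O:9]>>COC(=O)C[C:6]1=[CH:8]CC[CH:3]=[C:1]1OC.[C-:7]#[O+:9]`. C1 and C6 are the two ends of the one carbon-carbon double bond of the reactant. C1 carries a methoxy group, which makes this end an enol ether carbon. C6 carries a methylene group that leads on to a methyl ester. C3 sits next to C1 and C8 next to C6, and each of these two holds one hydrogen. A chain of two unsubstituted methylene groups runs from C3 to C8. C7 is a ketone carbon, double-bonded to O9 and bonded to both C3 and C8, with nothing else on it.

In the reaction, C3-C7 and C8-C7 break, and C7 leaves with O9 as carbon monoxide. C3-C1 rises to a double bond and C6-C8 rises to a double bond, while C1-C6 drops to a single bond and C7-O9 rises to a triple bond. What is new in the organic product is a pair of double bonds in a six-membered all-carbon ring, with one single bond between them. C3 and C8 are now alkene carbons, each bearing one hydrogen.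

This reaction's class has a card (the numbers of one class's reactions, counted together), which rests on 33 reactions of our own computing; each is, as drawn, a cheletropic loss of carbon monoxide from a cyclic ketone to a diene; all of them start from a 7-norbornenone with groups on both carbons of the double bond; their size: 15 to 19 non-hydrogen atoms in all. The setting: electronic energy, ωB97M-V/def2-TZVP//B3LYP-D3(BJ)/def2-SVP, the gas phase; a barrier is measured from the minimum at the reactant end of the path. The card's barriers have a median of 38.1 kcal/mol; eight of ten lie between 35.6 kcal/mol and 39.3 kcal/mol. The card's test on itself: each member is left out in turn and given the median of the others; the mean absolute error is 1.2 kcal/mol, and 82% of the estimates lie within two kcal/mol. For this reaction the estimate, the median of the other members, is 38.1 kcal/mol. Calculated, this reaction's barrier is 36.3 kcal/mol. Among the card's barriers this one lies inside the span that holds eight of ten. Estimate and calculation lie 1.8 kcal/mol apart, the estimate too high; on the mean the card errs by 1.2 kcal/mol, so this miss is the larger. Of the two breaking bonds the card counts, in each reaction, the shorter and the longer; at the saddle point, for the shorter breaking bond (C8-C7 here) the card's middle eight tenths run from 1.96 Å to 2.10 Å, the card's estimate is 2.05 Å, the calculated length 2.04 Å; for the longer breaking bond (C3-C7 here) the card's middle eight tenths run from 2.11 Å to 2.27 Å, the card's estimate is 2.16 Å, the calculated length 2.12 Å.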